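What can be read off before any calculation? The diene `Br[c:8]1[cH:9][cH:4]o[cH:6]1` carries a bromine on C8, the neighbour of C6. Its partner is `N#C/[CH:7]=[CH:2]/Cl` in the chloro member and `N#C/[CH:7]=[CH:2]/C(F)(F)F` in the trifluoromethyl member. In each alkene C7 bears the cyano group, and C2 bears the group that varies. Two bonds form, C4-C7 and C6-C2. C7-C2 drops to a single bond, as do C4-C9 and C8-C6, while C9-C8 rises to a double bond. How close does the change come to all this? The varied group sits on C2, an atom of the new bond C6-C2.

What might one guess from these drawings alone? The forecaster reasoned that chlorine would pull on the alkene only weakly, since its lone pairs would give electron density back. The forecaster reasoned that the trifluoromethyl group would pull harder, with no such return. The forecaster expected this stronger pull to lower the orbital that the furan must attack. The forecaster thought that the extra size of the trifluoromethyl group would offset only part of this advantage. The forecaster concluded that the trifluoromethyl member would have the lower barrier, and it guessed a figure for the gap.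

Unless something else is named, an energy here is an electronic energy at ωB97M-V/def2-TZVP on geometries from B3LYP-D3(BJ)/def2-SVP in the gas phase, and a barrier is counted from the separated molecules. The members are compared by their exo transition states, and the endo ones are left out. On the direction of the effect: the blind forecast that the trifluoromethyl member would have the lower barrier holds: the barrier in electronic energy above the separated molecules at ωB97M-V/def2-TZVP//B3LYP-D3(BJ)/def2-SVP in the gas phase for the trifluoromethyl member, 15.7 kcal/mol, is lower than that for the chloro member, 20.7 kcal/mol. The blind forecast of 2.0 kcal/mol for the gap by which the trifluoromethyl member would lie below the other, both barriers taken in electronic energy above the separated molecules at ωB97M-V/def2-TZVP//B3LYP-D3(BJ)/def2-SVP in the gas phase, came out 3.0 kcal/mol too small. Stated plainly, the barrier in electronic energy above the separated molecules at ωB97M-V/def2-TZVP//B3LYP-D3(BJ)/def2-SVP in the gas phase of the chloro member lies 5.0 kcal/mol above that of the trifluoromethyl member.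

What has to be known next is how each transition state is built. The bond orders are of Wiberg's kind, in the IAO basis, at B3LYP-D3(BJ)/def2-SVP. The transition state is central in both members. The bond to ask about is C6-C2, the one that ends on the varied carbon, and its counterpart is C4-C7. C4-C7 at the transition state of the chloro member, 2.29 Å, is longer than C6-C2, 1.99 Å, and at the transition state of the chloro member, C4-C7 is less advanced than C6-C2. What does the other alkene show at these two bonds? C6-C2 at the transition state of the trifluoromethyl member, 2.00 Å, is shorter than C4-C7, 2.29 Å, and C6-C2 is further along than C4-C7 at the transition state of the trifluoromethyl member. Setting the two structures side by side, the two members are about the same in the C4-C7 distance, the C6-C2 distance, the mean share of their change in bond order that the two forming bonds have made and the synchronicity, all at the transition state.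

Where does each step end? In the calculation, the reaction energy in electronic energy between the separate, relaxed molecules of the two sides at ωB97M-V/def2-TZVP//B3LYP-D3(BJ)/def2-SVP in the gas phase for the chloro member, -15.6 kcal/mol, is higher than that for the trifluoromethyl member, -18.1 kcal/mol.

A sceptic still has to ask what the barriers look like at the level of the geometries themselves. The barrier in electronic energy above the separated molecules at B3LYP-D3(BJ)/def2-SVP in the gas phase for the trifluoromethyl member, 11.7 kcal/mol, is lower than that for the chloro member, 16.9 kcal/mol.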